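Look at what sits on the atoms that react. On one side of the step you have `C[N:9]=[C:5]=[N:7]CC#N`, a carbodiimide: its central carbon C5 stands between two nitrogens, N9 with a methyl group and N7 with a methylene that carries the cyano group. Its partner is `[O:10]=[CH:4][OH:6]`, a carboxylic acid in which C4 has a hydrogen, the carbonyl oxygen O10 and the hydroxyl oxygen O6, and H6 is the hydrogen on O6. With labels on the reacting atoms, the step is `C[N:9]=[C:5]=[N:7]CC#N.[O:10]=[CH:4][OH:6]>>C/[N:9]=[C:5](/[NH:7]CC#N)[O:10][CH:4]=[O:6]`. As drawn, from left to right, this step is an addition of a carboxylic acid to a carbodiimide over a ring of six, giving the O-acylisourea.

What stands on the product side? One molecule, `C/[N:9]=[C:5](/[NH:7]CC#N)[O:10][CH:4]=[O:6]`, and no atom in it carries a formal charge. Which bonds are new? There are two: C5-O10 forms, joining the acid's carbonyl oxygen to the central carbon, and N7-H6 forms, placing the acid's hydrogen on the nitrogen with the cyano-bearing methylene. Which bond is gone? O6-H6 breaks, and O6 has no hydrogen left. What happens at C4? The bond C4-O6 rises to a double bond and O10-C4 drops to a single bond, making O6 the carbonyl oxygen of the product and O10 the oxygen that links C4 to C5. And at N7? N7-C5 drops to a single bond.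

In this class two molecules become one; the geometries, the harmonic frequencies and the energies all come from one level, B3LYP-D3(BJ)/def2-SVP in the gas phase; both reaction energies are differences between the separate, relaxed molecules of the two sides, product side less reactant side. The correction of this step is +3.1 kcal/mol: its reaction energy is -21.4 kcal/mol in electronic energy and -18.3 kcal/mol with zero-point energy. Zero-point energy is what vibrations hold even at absolute zero, and the correction is its change from the reactant side to the product side; where two molecules join, part of their translation and rotation turns into new vibrations, which add to the product side's zero-point energy. Over all 30,156 computed steps in which two molecules become one, whatever their class, none larger than 28 non-hydrogen atoms, the corrections centre on a median of +4.5 kcal/mol, with four in five between +3.4 kcal/mol and +5.6 kcal/mol; for a similar step of a class not counted here the rule by the count of molecules says: add 4.5 kcal/mol to its electronic reaction energy; margin 1.1 kcal/mol. That count is mostly of cycloadditions, though, and a whole class of any kind can lie outside its margin. In this class by itself 71 steps are counted: a median correction of +2.7 kcal/mol, with four in five from +2.5 kcal/mol to +3.0 kcal/mol; this step lies over that range. For a further step of the class: add 2.7 kcal/mol to its electronic reaction energy to obtain the one with zero-point energy; margin 0.3 kcal/mol, that range's farthest reach from its median, which covers at least four in five of the counted steps; a margin here is on the correction alone, not on the reaction energy's own accuracy. Here the rule by the count of molecules yields -16.9 kcal/mol and the calculation -18.3 kcal/mol: a gap of 1.4 kcal/mol, outside that rule's margin of 1.1 kcal/mol. Worked with the class's median, -21.4 kcal/mol plus 2.7 kcal/mol comes to -18.7 kcal/mol, which lies 0.4 kcal/mol from the computed -18.3 kcal/mol, outside the class's margin of 0.3 kcal/mol; the nearer estimate is the class's.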